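`C[C:1](C(F)(F)F)=[CH2:4].Fc1c(F)c(F)c([C:8](=[O:9])[O:2][OH:6])c(F)c1F>>C[C@@:1]1(C(F)(F)F)[CH2:4][O:6]1.Fc1c(F)c(F)c([C:8]([OH:9])=[O:2])c(F)c1F`

`C[C:1](F)=[CH2:4].Fc1c(F)c(F)c([C:8](=[O:9])[O:2][OH:6])c(F)c1F>>C[C@:1]1(F)[CH2:4][O:6]1.Fc1c(F)c(F)c([C:8]([OH:9])=[O:2])c(F)c1F`

Read from left to right, both reactions drawn here are of one class: each is an epoxidation of an alkene by a peracid (the Prilezhaev reaction).

Same in the trifluoromethyl member and the fluoro member: the peracid. Its carbonyl carbon C8 sits on a benzene ring carrying five fluorines, O9 is the carbonyl oxygen, and the peroxy chain runs from C8 through O2 and O6 to H6. Also the same: the alkene's frame. C4 is a methylene end, double-bonded to C1, and C1 carries a methyl group.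

The bond changes are identical in both members. O6 is the oxygen handed to the alkene: C4-O6 forms and C1-O6 forms. O6-O2 breaks. O6-H6 breaks and H6-O9 forms, which puts H6 on the old carbonyl oxygen. C4-C1 drops to a single bond, C8-O9 drops to a single bond, and O2-C8 rises to a double bond.

The one changed group stands directly on C1, an atom that gains a bond. In the trifluoromethyl member that group is attached through its own carbon, with three fluorines on that carbon. In the fluoro member a single fluorine is bonded straight to C1. Neither group has a bond that forms or breaks.

Products: each alkene becomes an epoxide, a three-membered ring of two carbons and one oxygen. The ring carbon C1 keeps its methyl and the changed group, and C4 is the ring methylene. The peracid becomes pentafluorobenzoic acid in both members.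

For either member a barrier is the height above the separated molecules; both kinds of energy are asked on one set of geometries, optimised at B3LYP-D3(BJ)/def2-SVP, with the harmonic frequencies from there; the level B3LYP-D3(BJ)/def2-SVP and the gas phase hold for every barrier here; two barriers that lie 1.0 kcal/mol or less apart count as too close to call; for the free energies every molecule counts as an ideal gas at 1 atm and 298.15 K; from two separated molecules a barrier in free energy also counts the free motion that is lost when the two move as one at the saddle point, which the electronic energy leaves out.

In electronic energy, the trifluoromethyl member has a barrier of 12.8 kcal/mol and the fluoro member one of 10.2 kcal/mol: the fluoro member has the lower one, by 2.6 kcal/mol.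

The trifluoromethyl member comes to a barrier of 23.6 kcal/mol in free energy, the fluoro member to one of 20.8 kcal/mol; the gap is 2.8 kcal/mol, and the lower barrier is the fluoro member's.

Between electronic energy and free energy the two barriers move by +10.8 kcal/mol (the trifluoromethyl member) and +10.6 kcal/mol (the fluoro member); the gap, the fluoro member's barrier less the trifluoromethyl member's, goes from -2.6 kcal/mol to -2.8 kcal/mol: a move of 0.2 kcal/mol.

Taking the counted pairs of the class together, 551 pairs of 404 reactions, a single barrier moves by a median of 10.9 kcal/mol, the gap of a pair by a median of 0.3 kcal/mol, signs left aside; eight of ten gaps keep within 0.8 kcal/mol; counted over the 390 pairs whose gap is called in electronic energy: the same order in free energy in 361, the other order in none, too close to call in 29; the count holds this pair too.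

When a further pair of the class is taken up, the gap in free energy is usually found within 0.8 kcal/mol of the gap in electronic energy; a barrier by itself moves by 10.9 kcal/mol in the median, at least twice as far as a gap (0.3 kcal/mol); the 0.8 kcal/mol comes from the spread of the gaps' moves and holds nothing of the error of the harmonic treatment.

For this pair the gap's move is 0.2 kcal/mol: within the 0.8 kcal/mol of eight in ten; the pair's order holds: the fluoro member has the lower barrier in electronic energy and in free energy.

How often such an estimate holds was counted on some computed cases of the class; for further cases it may hold less often.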